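`O=[C:8]1[CH:4]=[CH:9][C@@:6]1(F)C1CC1`

C6 carries a fluorine and a cyclopropyl group, and it is also bonded to the carbonyl carbon C8 and to the alkene carbon C9. C8 carries the ketone oxygen and no other group. C4 and C9 each carry one hydrogen, and the ring's double bond joins these two atoms. The reactant, `O=C1C=C[C@@]1(F)C1CC1`, is a ketone built on a four-membered carbon ring. With its atoms labelled, it is `O=[C:8]1[CH:4]=[CH:9][C@@:6]1(F)C1CC1`.

The whole change is drawn as `O=[C:8]1[CH:4]=[CH:9][C@@:6]1(F)C1CC1>>O=[C:8]=[CH:4]/[CH:9]=[C:6](\F)C1CC1`. The ring bond C8-C6 breaks, and the ring opens. C8-C4 rises to a double bond, which leaves C8 with two double bonds, one to the oxygen and one to C4. C4-C9 drops to a single bond. C9-C6 rises to a double bond. No atom is gained or lost, so reactant and product are isomers.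

The product, `O=[C:8]=[CH:4]/[CH:9]=[C:6](\F)C1CC1`, is an open chain of four carbons in the order C8, C4, C9, C6. The oxygen stays on C8 and now stands at one end of the chain. The two hydrogens stay on C4 and C9. The fluorine and the cyclopropyl group both stay on C6, at the other end of the chain. C6 is a stereocentre in the reactant and is none in the product. In the product as drawn, the fluorine stands on the same side of the new alkene as C4, and the cyclopropyl group stands on the side of the hydrogen of C9. The three-membered ring of the cyclopropyl group is intact in the product.

35 reactions that we have computed ourselves make up a card of this reaction's class: each, as drawn, an electrocyclic ring opening of a cyclobutenone to a vinylketene, each with a path that joins its two ends; all of them are computed here along the path that forms the new stereogenic double bond in the (Z) form, start from a cyclobutenone with a group at position 4, and have an alkyl group as their varied group. A barrier counts from the minimum at the reactant end of the path; all energies are electronic, at ωB97M-V/def2-TZVP//B3LYP-D3(BJ)/def2-SVP in the gas phase. From 25.5 kcal/mol to 37.3 kcal/mol run the middle eight tenths of the card's barriers; the median of all is 31.8 kcal/mol. The card's test on itself: each member is left out in turn and given the median of the others; the mean absolute error is 3.9 kcal/mol, and 34% of the estimates lie within two kcal/mol. Left out in its turn, this reaction is given 31.6 kcal/mol. Computed for this reaction itself, the barrier is 36.2 kcal/mol. Among the card's barriers this one lies inside the span that holds eight of ten. The estimate is 4.6 kcal/mol too low; this miss is larger than the card's mean error, 3.9 kcal/mol. At the saddle point, for C8-C6 eight of ten of the card's reactions have 2.10 Å to 2.17 Å, the card estimates 2.12 Å, and the calculation gives 2.11 Å. The saddle point is central, judged by how far the bond changes have come.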